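How high is the barrier for this sulfine and this alkyne, and how long are the forming bonds at the transition state, if you start from the drawing alone?

Let us begin with what the forecaster had. It saw the structures, the bonds that change, the level and the medium, and it saw no number of the calculation. So start where it started, with the reaction as drawn: `C1CC(/[CH:8]=[S+:9]/[O-:5])C1.FC(F)(F)[C:3]#[C:2]C(F)(F)F>>FC(F)(F)[C:3]1=[C:2](C(F)(F)F)[O:5][S:9][C@@H:8]1C1CCC1`.

As drawn, from left to right, this step is a 1,3-dipolar cycloaddition of a sulfine (a thiocarbonyl oxide) to an alkyne.

Partner A is `[O-:5]/[S+:9]=[CH:8]/C1CCC1`, which bears O5, C8 and S9, and partner B is `FC(F)(F)[C:3]#[C:2]C(F)(F)F`, which bears C2 and C3.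

Read the drawing slowly. In partner A, C8 carries a hydrogen and a cyclobutyl ring and has a double bond to S9. S9 is drawn with a formal plus charge, and O5 on S9 with a formal minus charge. In partner B a triple bond joins C2 and C3, and each of these two carbons carries a trifluoromethyl group. The new bonds C8-C3 and O5-C2 close a ring of five atoms, namely C8, S9, O5, C2 and C3. In the product, C8-S9 is a single bond and C2 and C3 are joined by a double bond.

From these structures the forecaster reasoned that the two trifluoromethyl groups would pull electron density out of the triple bond, and that partner A would react through its filled orbital. It thought that the largest coefficient of that orbital would sit on C8, which should bring C8-C3 further along than O5-C2. The forecaster expected the ring closure to release energy, so the transition state should be early, with both forming bonds still long. The forecaster reasoned that a reactive partner A and an activated partner B should keep the barrier under that of an unactivated alkyne, and that the distortion of partner B should still cost something. It guessed a value for the barrier and a length for each forming bond, with C8-C3 expected to be the shorter of the two.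

Now to the calculation, and to the new carbon-carbon bond. The optimised transition state has C8-C3 at 2.39 Å at the transition state. The forecast of 2.22 Å for C8-C3 is 0.17 Å shorter than the calculated value.

On the oxygen side, the same structure has O5-C2 at 2.01 Å. The forecast of 2.38 Å for O5-C2 is 0.37 Å longer than the calculated value. The guess that C8-C3 would be the shorter of the two forming bonds does not hold.

For scale, the product ring has C8-C3 at 1.52 Å at the product end of the path and O5-C2 at 1.34 Å.

Lengths give one view of the saddle point, and the electrons give another. By bond order is meant the Wiberg bond order in the IAO basis, by charge the IAO charge, at B3LYP-D3(BJ)/def2-SVP. How far have the new bonds come? The computed structure carries a bond order of 0.26 for C8-C3 at the transition state and a bond order of 0.34 for O5-C2. The bonds already present in the partners carry a bond order of 1.41 for C8-S9, a bond order of 2.42 for C3-C2 and a bond order of 1.14 for O5-S9. C8-C3 stands at 25% of its change in bond order, and O5-C2 stands at 29% of its change in bond order. The two forming bonds have made 27% of their change in bond order on average. At the transition state, O5-C2 and C8-C3 are about equally far along, with a synchronicity of 0.93 at the transition state. These bond orders do not bear out the guess that C8-C3 would be further along than O5-C2. The path has a single stage. The blind forecast that the transition state would be early holds: this is an early transition state.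

What about the orbitals of the separate partners? The gap from the HOMO of partner B to the LUMO of partner A at B3LYP-D3(BJ)/def2-SVP, 7.7 eV, is larger than the gap from the HOMO of partner A to the LUMO of partner B at B3LYP-D3(BJ)/def2-SVP, 5.3 eV. Charge moves as well: partner A has given up 0.13 e of charge at the transition state, and partner B has taken up 0.13 e of charge at the transition state.

That leaves the energy, which is where the student's question began. Unless something else is named, an energy here is an electronic energy at B3LYP-D3(BJ)/def2-TZVP on geometries from B3LYP-D3(BJ)/def2-SVP in the gas phase, and a barrier is counted from the separated molecules. Each partner has to change shape on the way up. The electronic distortion energy of partner B at B3LYP-D3(BJ)/def2-SVP in the gas phase, 12.1 kcal/mol, is larger than that of partner A, 9.8 kcal/mol. The 9.8 kcal/mol of electronic energy to distort partner A, the 12.1 kcal/mol of electronic energy to distort partner B and the electronic interaction energy of -19.4 kcal/mol between them add up to the barrier of 2.5 kcal/mol in electronic energy above the separated molecules at B3LYP-D3(BJ)/def2-SVP in the gas phase.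

Over the whole step, the calculation gives a -51.8 kcal/mol reaction energy in electronic energy between the separate, relaxed molecules of the two sides at B3LYP-D3(BJ)/def2-TZVP//B3LYP-D3(BJ)/def2-SVP in the gas phase. The climb itself comes out as a 12.3 kcal/mol barrier in electronic energy above the separated molecules at B3LYP-D3(BJ)/def2-TZVP//B3LYP-D3(BJ)/def2-SVP in the gas phase. The blind forecast of 17.0 kcal/mol for the barrier in electronic energy above the separated molecules at B3LYP-D3(BJ)/def2-TZVP//B3LYP-D3(BJ)/def2-SVP in the gas phase lies 4.7 kcal/mol over the calculated value.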